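`c1cc(/[CH:2]=[CH:3]\[CH2:7][O:5][CH:9]=[CH2:1])ccn1`

Bonds to make and break: C1-C2 forms and O5-C7 breaks, and these two are all the bonds that appear or vanish in this step. The reactant is `C=COC/C=C\c1ccncc1`, with labels `c1cc(/[CH:2]=[CH:3]\[CH2:7][O:5][CH:9]=[CH2:1])ccn1`. Reading along the chain: C1 is a bare methylene end, double-bonded to C9. C9 carries one hydrogen and is attached to the ether oxygen O5. O5 links on to C7, a methylene carbon, and C7 is attached to C3. C3 and C2 make up the alkene, with one hydrogen on each. C2 also carries the pyridine ring, attached through the ring carbon opposite the ring nitrogen. As drawn, the ring and C7 stand on the same side of that alkene. So the one substituent sits directly on C2, a reacting atom, and C1, C9, C7 and C3 bear hydrogens alone. The ring nitrogen is outside the reacting atoms.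

The chain C1, C9, O5, C7, C3, C2 has C1 and C2 at its ends, so a ring of six atoms closes at the transition state, and its shape is a chair. In the same step, C9-O5 rises to a double bond and C7-C3 rises to a double bond, while C1-C9 drops to a single bond and C3-C2 drops to a single bond. One molecule goes in, one comes out: `c1cc(/[CH:2]=[CH:3]\[CH2:7][O:5][CH:9]=[CH2:1])ccn1>>c1cc([C@H:2]([CH2:1][CH:9]=[O:5])[CH:3]=[CH2:7])ccn1`.

The product is `C=C[C@@H](CC=O)c1ccncc1`, with labels `c1cc([C@H:2]([CH2:1][CH:9]=[O:5])[CH:3]=[CH2:7])ccn1`. C9 is now an aldehyde carbon, still with its hydrogen, and O5 is its oxygen. C1 is a methylene link between C9 and C2. C3 and C7 form a vinyl group, with C7 as the methylene end. C2 holds four different groups: the pyridine ring, its hydrogen, C1 and C3. That makes C2 a stereocentre, and the product is drawn as one mirror form. The pyridine ring stays on C2 throughout.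

For this reaction's class there is a card, counted over 51 reactions that we computed ourselves; as drawn, each is a Claisen-type [3,3]-sigmatropic rearrangement of an allyl vinyl or allyl aryl ether, sulfide or amine, and each has a path that joins its two ends; all of them are computed here along the path that passes through a chair-shaped saddle point, start from a 6-substituted allyl vinyl ether, and vary in the (Z) group on the end carbon of the allyl part. The level is ωB97M-V/def2-TZVP//B3LYP-D3(BJ)/def2-SVP in the gas phase, the energies are electronic, and a barrier counts from the minimum at the reactant end of the path. Eight of ten barriers of the card lie between 31.1 kcal/mol and 34.0 kcal/mol; the median is 32.1 kcal/mol. As an estimate for a member left out, the median of the others has a mean absolute error of 1.0 kcal/mol; for 96% of the members it lies within two kcal/mol. Made without this reaction, the estimate is 32.1 kcal/mol. Computed for this reaction itself, the barrier is 33.9 kcal/mol. That lies at the upper edge of the span of the card's middle eight tenths. At 1.8 kcal/mol too low, the estimate's miss is larger than the card's mean error of 1.0 kcal/mol. At the saddle point, for C1-C2 the card's middle eight tenths run from 2.35 Å to 2.44 Å, the card's estimate is 2.40 Å, the calculated length 2.40 Å; for O5-C7 the card's middle eight tenths run from 1.90 Å to 2.01 Å, the card's estimate is 1.96 Å, the calculated length 1.97 Å. Judged by how far the bond changes have come, the transition state is central.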